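In `C[O:6][CH2:2][CH:3](N)[O:7]O>>C[O:6][CH:3](N)[CH2:2][O:7]O`, C3-O6 and C2-O7 have to form, C3-O7 and C2-O6 have to break. In this step, as in every member of its class, two carbon-oxygen bonds form and two carbon-oxygen bonds break; the members are steps that start from one molecule, all from two public data sets and recomputed here. Of a structure only the changing bonds, and which of them have an atom in common, decide on membership; 9 non-hydrogen atoms is the largest member's size. The reactant is an open chain, neutral as drawn, and its two reacting carbons, C2 and C3, stand next to each other. C2 is a methylene carbon: it bears two hydrogens and the methoxy group, whose oxygen is O6. C3 bears one hydrogen, an amino group and O7. O7 is the inner oxygen of a hydroperoxy group: it is bonded to a second oxygen, and that oxygen carries the terminal hydrogen. Each reacting oxygen starts on one carbon of this pair and ends on the other. The product, an isomer of the reactant, has the methoxy group on C3, next to the amino group and the one hydrogen, and the hydroperoxy group on C2, next to the two hydrogens. At the saddle point C2, C3, O6 and O7 form a ring of four atoms. Counted from the minimum at the reactant end of the path: electronic energies, gas phase, geometries from B3LYP-D3(BJ)/def2-SVP throughout. Between B3LYP/def2-SVP and B3LYP-D3(BJ)/def2-SVP this step's barrier moves by -0.6 kcal/mol: from 65.8 kcal/mol to 65.2 kcal/mol. Among the 127 steps of its class computed alike the median move is -0.3 kcal/mol; between -0.6 kcal/mol and 0.0 kcal/mol lie eight of ten: this step lies at the lower edge of that span. In the median the class hardly moves, by -0.3 kcal/mol: what matters is the allowance; what carries over to a next step computed alike is the barrier at B3LYP/def2-SVP plus the class's median, with an allowance of 0.3 kcal/mol, as an estimate of the barrier at B3LYP-D3(BJ)/def2-SVP: eight of ten or more of the counted steps lay inside. Left as it stands, this step's 65.8 kcal/mol at B3LYP/def2-SVP lies 0.6 kcal/mol from its barrier at B3LYP-D3(BJ)/def2-SVP; with the median added the sum reads 65.5 kcal/mol and misses by 0.3 kcal/mol: within the allowance. This step belongs to the 127 steps counted.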